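Ring first. At the saddle point six reacting atoms stand in a ring, four carbons from one molecule and two from the other, and the step is `Fc1ccc([C:4]([CH:1]=[CH2:2])=[CH2:3])cc1.N#C/[CH:9]=[CH:6]/Cl>>N#C[C@@H:9]1[CH2:2][CH:1]=[C:4](c2ccc(F)cc2)[CH2:3][C@H:6]1Cl`. As drawn, from left to right, this step is a Diels-Alder reaction.

Reading the labels: C2, C1, C4 and C3 run in that order along the diene, with C2 and C3 at its ends, and C4 carries the fluorophenyl ring. In the other molecule C9 carries the cyano group and C6 the chlorine. Two bonds form, C2-C9 and C3-C6. C2-C1 drops to a single bond, C4-C3 drops to a single bond, C9-C6 drops to a single bond, and C1-C4 rises to a double bond. The drawn product has a six-membered carbon ring. The transition state is endo, with the cyano group as the reference group.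

The saddle point and the minima on both sides were optimised at B3LYP-D3(BJ)/def2-SVP. Every other level here is a single point on those geometries. What does the barrier of this one step come to at each of them? How far does each single point stand from the geometry's own level? And what becomes of the reaction energy? Unless something else is named, barriers are counted from the separated molecules and given in electronic energy, in the gas phase, at B3LYP-D3(BJ)/def2-SVP.

Shifts come before barriers in these notes, one functional name after another. The first name opens like that of the geometry's own level. Going from B3LYP-D3(BJ)/def2-SVP to B3LYP/6-31G(d)//B3LYP-D3(BJ)/def2-SVP, in electronic energy in the gas phase, raises the barrier, counted from the separated molecules, by 10.3 kcal/mol. Then comes a pair with one functional name and two basis sets. Going from B3LYP-D3(BJ)/def2-SVP to PBE0-D3(BJ)/def2-SVP//B3LYP-D3(BJ)/def2-SVP, in electronic energy in the gas phase, lowers the barrier, counted from the separated molecules, by 1.6 kcal/mol. The other member of the pair is next. Going from B3LYP-D3(BJ)/def2-SVP to PBE0-D3(BJ)/def2-TZVP//B3LYP-D3(BJ)/def2-SVP, in electronic energy in the gas phase, raises the barrier, counted from the separated molecules, by 1.3 kcal/mol. Another name follows, on the basis set of the geometry. Going from B3LYP-D3(BJ)/def2-SVP to ωB97X-D/def2-SVP//B3LYP-D3(BJ)/def2-SVP, in electronic energy in the gas phase, raises the barrier, counted from the separated molecules, by 5.0 kcal/mol. The remaining name comes on the basis set that closed the pair. Going from B3LYP-D3(BJ)/def2-SVP to M06-2X/def2-TZVP//B3LYP-D3(BJ)/def2-SVP, in electronic energy in the gas phase, raises the barrier, counted from the separated molecules, by 6.7 kcal/mol.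

Now the barriers themselves, in that same order. The reference is a barrier of 10.0 kcal/mol at B3LYP-D3(BJ)/def2-SVP in the gas phase, in electronic energy, above the separated molecules. Behind it, the opening single point gives a barrier of 20.3 kcal/mol at B3LYP/6-31G(d)//B3LYP-D3(BJ)/def2-SVP in the gas phase, in electronic energy, above the separated molecules. The pair with one functional name gives a barrier of 8.4 kcal/mol at PBE0-D3(BJ)/def2-SVP//B3LYP-D3(BJ)/def2-SVP in the gas phase, in electronic energy, above the separated molecules and a barrier of 11.3 kcal/mol at PBE0-D3(BJ)/def2-TZVP//B3LYP-D3(BJ)/def2-SVP in the gas phase, in electronic energy, above the separated molecules. The remaining two names give a barrier of 15.0 kcal/mol at ωB97X-D/def2-SVP//B3LYP-D3(BJ)/def2-SVP in the gas phase, in electronic energy, above the separated molecules and a barrier of 16.7 kcal/mol at M06-2X/def2-TZVP//B3LYP-D3(BJ)/def2-SVP in the gas phase, in electronic energy, above the separated molecules.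

The reaction energies go through the same levels. The reference is a reaction energy of -48.7 kcal/mol at B3LYP-D3(BJ)/def2-SVP in the gas phase, in electronic energy, between the separate, relaxed molecules of the two sides. The opening single point gives a reaction energy of -41.2 kcal/mol at B3LYP/6-31G(d)//B3LYP-D3(BJ)/def2-SVP in the gas phase, in electronic energy, between the separate, relaxed molecules of the two sides. The pair gives a reaction energy of -58.6 kcal/mol at PBE0-D3(BJ)/def2-SVP//B3LYP-D3(BJ)/def2-SVP in the gas phase, in electronic energy, between the separate, relaxed molecules of the two sides and a reaction energy of -52.6 kcal/mol at PBE0-D3(BJ)/def2-TZVP//B3LYP-D3(BJ)/def2-SVP in the gas phase, in electronic energy, between the separate, relaxed molecules of the two sides. The remaining two names give a reaction energy of -55.7 kcal/mol at ωB97X-D/def2-SVP//B3LYP-D3(BJ)/def2-SVP in the gas phase, in electronic energy, between the separate, relaxed molecules of the two sides and a reaction energy of -47.8 kcal/mol at M06-2X/def2-TZVP//B3LYP-D3(BJ)/def2-SVP in the gas phase, in electronic energy, between the separate, relaxed molecules of the two sides.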